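Right, look at what is drawn: `c1(ccc(F)cc1)-n1nc(c2c1[n:3]ccc2-c1cc(c(O)cc1)OC)C.c1(F)ccc([CH2:4][Br:9])cc1>>c1c(ccc(c1)[CH2:4][n+:3]1ccc(c2c(C)nn(-c3ccc(F)cc3)c21)-c1cc(OC)c(O)cc1)F.[Br-:9]`. On the left, N3 is a ring nitrogen carrying no substituent. One of its neighbours is a ring carbon bearing hydrogen; the other is a ring-fusion carbon bonded to the ring nitrogen that holds a fluorophenyl group. What sits on C4? A fluorophenyl ring, two hydrogens and Br9. On the right, N3 carries a positive formal charge and bromide stands apart as an anion. Which bonds change? N3-C4 forms and C4-Br9 breaks. As drawn, the step is an SN2 attack on an alkyl halide by the ring nitrogen of a pyridine-type heteroarene.

So what do you quote as the barrier of this one saddle point? Which kind of energy do you take, and from where do you count? Take one plain setting to begin with: barriers count from the isolated molecules, as gas-phase electronic energy, unless noted. Both energies and geometries are those of OrbMol v2, which is a neural network potential. In that setting the step has a barrier that comes to 26.1 kcal/mol in electronic energy above the separate molecules. One initial conformer lies behind the barrier.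

What changes when you leave bare electronic energy for free energy? You need one term for that. The treatment of low modes after Grimme gives each vibration an entropy between that of a harmonic oscillator and that of a free rotor, closer to the rotor the softer the vibration, while zero-point energy and enthalpy stay harmonic. The step now shows a barrier that comes to 40.4 kcal/mol in free energy (Grimme's treatment of low modes, 298 K, 1 atm) above the separated molecules. Put as a shift, free energy in place of electronic energy raises the barrier from the separated molecules by 14.3 kcal/mol.

Now the zero. Two partners give you two places to count from: the molecules apart, or the pair they form. What does the pair give you? The computation shows a barrier that comes to 36.2 kcal/mol in electronic energy above the partners' complex. Set beside the earlier number, counting from the partners' complex instead of the separate molecules adds 10.1 kcal/mol to the electronic barrier. And in free energy, the same saddle point carries a barrier that comes to 35.9 kcal/mol in free energy above the two partners' complex. The potential aims to copy ωB97M-V in def2-TZVPD.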